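At the reactant end of the path, before any bond has started to change, there are two separate molecules, and the change as drawn is `C/[N:1]=[N+:8](\C)[N-:9]C(=O)C(F)(F)F.N#CC[C:6]#[CH:2]>>C[N:1]1[N:8](C)[N:9](C(=O)C(F)(F)F)[C:6](CC#N)=[CH:2]1`.

What are these two molecules? The one, `C/[N:1]=[N+:8](\C)[N-:9]C(=O)C(F)(F)F`, has a chain of three nitrogen atoms. N1 carries a methyl group and is drawn with a double bond to N8. N8, the middle atom of the chain, carries another methyl group and the formal positive charge. N9, at the other end, carries the formal negative charge and a trifluoroacetyl group, whose carbonyl carbon is bonded directly to N9 and whose trifluoromethyl group stands next to that carbonyl. The other molecule, `[CH:2]#[C:6]CC#N`, has a carbon-carbon triple bond at the end of its chain. C2 carries a hydrogen atom, and C6 carries a methylene group, which in turn carries a cyano group. As drawn, from left to right, this step is a 1,3-dipolar cycloaddition of an azimine to an alkyne.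

Which atoms become joined? The two ends of the nitrogen chain meet the two carbons of the triple bond. N1-C2 forms between the nitrogen with the methyl group and the carbon with the hydrogen atom. N9-C6 forms between the nitrogen with the trifluoroacetyl group and the carbon with the methylene group. Two bonds form, and the drawn structures show none that breaks.

What happens to the multiple bonds already there? N1-N8, double as drawn in the reactant, drops to a single bond. C2-C6, triple as drawn, drops to a double bond. The formal charges on N8 and N9 are absent from the product as drawn.

What does the product look like? In `C[N:1]1[CH:2]=[C:6](CC#N)[N:9](C(=O)C(F)(F)F)[N:8]1C`, a five-membered ring runs through N1, N8, N9, C6 and C2. N1 and N8 each keep their methyl group, and N9 keeps its trifluoroacetyl group. C6 keeps the methylene group with its cyano group, and C2 keeps its hydrogen atom. The trifluoroacetyl group and the methylene group now sit on neighbouring ring atoms, N9 and C6.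

What lies between the two ends? The path passes over a saddle point, and there the reacting atoms N1, N8, N9, C6 and C2 form a ring of five atoms.

At B3LYP-D3(BJ)/def2-SVP in the gas phase: electronic energies, counted from the complex of the two partners; a bond's progress is the share made of its change in Wiberg bond order between the path's two ends. The step has a barrier of 15.7 kcal/mol and a reaction energy of -48.9 kcal/mol. The saddle point in numbers: N1-C2 2.06 Å (bond order 0.38) and N9-C6 2.20 Å (bond order 0.28).

At the saddle point the two forming bonds have come 31% of their way on the mean; its class, 158 steps computed alike, has a median of 30%, with eight of ten from 28% to 32%: this step lies at the upper edge of that span, within a point of its end. Of these steps the half with a reaction energy of -51.5 kcal/mol or under has its saddle points at a median of 29%, the other half at 30%: within a point of each other: in this class the two halves do not part; this step is of the less downhill half. Taken class by class, 87 classes computed alike: the classes' saddle points lie at a median of 27% in the third with the most downhill median reaction energies (-107.9 kcal/mol to -31.5 kcal/mol), 39% in the middle third, 51% in the third at the uphill end (-9.5 kcal/mol to +39.7 kcal/mol); this step's class, at -51.5 kcal/mol, belongs to the first third; for related steps textbooks know this direction, the more downhill the earlier the saddle point, as the Hammond postulate. In this step's class the bonds have come within 2 points of the class's median in eight of ten or more of the steps: so much to allow for on a next step of the class.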